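`CCC[C@@:1]1(C)[CH2:7][C:8](=O)[O:3]1>>CCC[C:1](C)=[CH2:7].O=[C:8]=[O:3]`

`C[C@:1]1(c2c(F)c(F)c(F)c(F)c2F)[CH2:7][C:8](=O)[O:3]1>>C[C:1](c1c(F)c(F)c(F)c(F)c1F)=[CH2:7].O=[C:8]=[O:3]`

Taken from left to right as drawn, the one reaction is a loss of carbon dioxide from a beta-lactone ([2+2] cycloreversion to an alkene) and so is the other.

The propyl member and the pentafluorophenyl member have the same four-membered ring on the left-hand side of each reaction: C1 is bonded to C7, C7 to C8, C8 to O3, and O3 back to C1. C8 is the ring's carbonyl carbon, C7 its methylene, and C1 the ring carbon that bears a methyl group and the group that varies. Each left-hand side is one molecule. Each right-hand side is two separate molecules: an alkene, with C1 and C7 as its doubly bonded carbons, and carbon dioxide, made up of C8, O3 and the carbonyl oxygen of the ring. In both reactions C7-C8 breaks and C1-O3 breaks, and the ring is gone. C7-C1 rises to a double bond, and O3-C8 rises to a double bond.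

The one group that is changed stands on C1. In the propyl member C1 carries a chain of three carbons; in the pentafluorophenyl member it carries a benzene ring with five fluorine atoms, bonded to C1 through the one ring carbon that has no fluorine. On both sides of each reaction the group is bonded directly to C1, an atom whose bonds change. On the left-hand side C1 is bonded to C7 and O3, and C8 is the ring atom opposite C1. On the right-hand side the group belongs to the alkene, and C8 and O3 belong to the other molecule.

For both members the reaction energy is taken between the separate, relaxed molecules of the two sides, right-hand side less left-hand side; the level B3LYP-D3(BJ)/def2-SVP and the gas phase are common to the four reaction energies; reaction energies are ranked with their signs, the more negative being the lower, and not ranked at 1.0 kcal/mol or less apart; the four numbers rest on the structures optimised at B3LYP-D3(BJ)/def2-SVP, on which the harmonic frequencies are computed at the same level; each free energy is that of ideal gases at 1 atm and 298.15 K; two product molecules have more free motion than the one reactant had, and only the free energy counts that gain of entropy.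

In electronic energy the reaction energy of the propyl member is -6.1 kcal/mol and that of the pentafluorophenyl member -10.5 kcal/mol; the difference comes to 4.4 kcal/mol, and the lower value belongs to the pentafluorophenyl member.

In free energy the propyl member shows a reaction energy of -20.1 kcal/mol, the pentafluorophenyl member one of -24.2 kcal/mol; the two differ by 4.1 kcal/mol, with the pentafluorophenyl member the lower.

Run the pentafluorophenyl member's reaction forwards and the propyl member's backwards, on paper: the energy of that exchange is the pentafluorophenyl member's reaction energy less the propyl member's.

The step from electronic energy to free energy changes the reaction energy of the propyl member by -14.0 kcal/mol and that of the pentafluorophenyl member by -13.7 kcal/mol: the difference goes from -4.4 kcal/mol to -4.1 kcal/mol, a change of 0.3 kcal/mol.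

For this class the count runs over 196 pairs, which draw on 106 reactions: the median sizes are 13.7 kcal/mol for the shift of a reaction energy and 0.4 kcal/mol for the change of a difference; in eight pairs out of ten the change stays at 0.7 kcal/mol or less; of 140 pairs with a lower member in electronic energy, that member is still the lower in free energy in 133, the other one in none, and the call is too close in 7; this pair is part of that count.

For one more pair from the class, no correction is applied: the difference in electronic energy is taken over in free energy, and eight times out of ten that misses by 0.7 kcal/mol or less; the lower member stays the lower in 133 of 140 pairs that can be ranked; the 0.4 kcal/mol of a difference compares with 13.7 kcal/mol for a reaction energy on its own: at least double; the 0.7 kcal/mol reflects how the differences scatter, not how accurate the harmonic treatment is.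

This pair: a change of 0.3 kcal/mol in the difference, within the 0.7 kcal/mol that covers eight pairs in ten; in electronic energy as in free energy, the lower reaction energy belongs to the pentafluorophenyl member.

How often such an estimate holds was counted on some computed cases of the class; for further cases it may hold less often.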